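Notes to self on the aryl crotyl ether rearrangement, `C/[CH:10]=[CH:6]/[CH2:4][O:3][c:9]1cc[c:2](CO)[cH:11][cH:8]1>>C[C@@H:10]([CH:6]=[CH2:4])[C@H:8]1[C:9](=[O:3])C=C[C:2](CO)=[CH:11]1`.

The forecaster thought at once of a single sigmatropic shift around six centres, and it reasoned that the two bond changes should happen in one transition state. What the drawing says: O3-C4 breaks and C8-C10 forms. C9-O3 rises to a double bond and C4-C6 rises to a double bond. C6-C10 drops to a single bond. The reactant is `C/[CH:10]=[CH:6]/[CH2:4][O:3][c:9]1cc[c:2](CO)[cH:11][cH:8]1` and the product is the ring ketone `[CH2:4]=[CH:6][C@H:10](C)[C@@H:8]1[CH:11]=[C:2](CO)C=C[C:9]1=[O:3]`. At the saddle point six of the labelled atoms make a ring, in a boat shape, and the C11-C2 bond lies outside that ring.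

On the barrier, the forecaster reasoned that the benzene ring would give up its special stabilisation on the way to the dienone, and it thought that this should make the shift harder than an all-aliphatic one. The forecaster argued that the boat should cost extra over a chair through repulsion and weaker overlap. The methyl group on C10 was expected to add a bit on top, and the hydroxymethyl group on C2 was expected to matter hardly at all.

On geometry, the forecaster judged the carbon-oxygen bond to be the weaker partner, and it expected that bond to stretch ahead of the carbon-carbon closure. It reasoned that the oxygen would be well stabilised by the ring. The forecaster pictured both bonds roughly midway between their two ends, so it guessed a central transition state.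

Now the calculation, geometry before energy. The new carbon-carbon bond: the optimised saddle point has C8-C10 at 2.30 Å at the transition state, against C8-C10 at 1.57 Å at the product end of the path. The blind forecast of 2.28 Å for C8-C10 at the transition state is 0.02 Å shorter than the calculated value and counts as a hit. For the ether bond the path starts with O3-C4 at 1.42 Å at the reactant end of the path and reaches O3-C4 at 2.32 Å at the transition state. On that length, the forecast of 2.02 Å for O3-C4 is 0.30 Å shorter than the calculated value.

How far have the bonds come? Convention for this: charges are IAO charges and bond orders are Wiberg bond orders in the IAO basis, at B3LYP-D3(BJ)/def2-SVP. By that measure C8-C10 stands at 35% of its change in bond order at the transition state, and O3-C4 stands at 81% of its change in bond order. On average the two forming and breaking bonds stand at 58% of their change in bond order. Where the saddle point sits on the path: the blind forecast that the transition state would be central holds: the saddle point is central.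

Oxygen is worth a look too. It carries -0.33 e on O3 at the reactant end of the path and -0.46 e on O3 at the transition state.

Energies next. Convention: energies are given in electronic energy at PBE0-D3(BJ)/def2-SVP//B3LYP-D3(BJ)/def2-SVP in the gas phase, unless something else is named, and a barrier is counted from the reactant at its lowest located minimum. The product side comes out with a reaction energy of 13.3 kcal/mol in electronic energy between the separate, relaxed molecules of the two sides at PBE0-D3(BJ)/def2-SVP//B3LYP-D3(BJ)/def2-SVP in the gas phase. A check on the functional gives a barrier of 42.4 kcal/mol in electronic energy above the reactant at its lowest located minimum at ωB97X-D/def2-TZVP//B3LYP-D3(BJ)/def2-SVP in the gas phase. The number that counts for these notes is a barrier of 40.6 kcal/mol in electronic energy above the reactant at its lowest located minimum at PBE0-D3(BJ)/def2-SVP//B3LYP-D3(BJ)/def2-SVP in the gas phase. Against it, the blind forecast of 37.0 kcal/mol for the barrier in electronic energy above the reactant at its lowest located minimum at PBE0-D3(BJ)/def2-SVP//B3LYP-D3(BJ)/def2-SVP in the gas phase lies 3.6 kcal/mol under the calculated value.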